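In `[H]/N=C(\C)[CH:3](C)[NH2:6]` the carbon C3 carries a methyl group, the hydrogen H3, the amino nitrogen N6 and, as its fourth neighbour, the carbon of an imine group that bears a methyl group of its own. N6 holds H6 and one further hydrogen. The partner `[H]/[N:7]=[N:5]/[H]` is nothing but two doubly bonded nitrogens, N7 and N5, each with one hydrogen.

What must happen to reach `[H]/N=C(C)/[C:3](C)=[N:6]/[H]` and `[NH2:5][NH2:7]`? C3-H3 breaks and N6-H6 breaks. N7-H3 forms and N5-H6 forms. C3-N6 rises to a double bond, and N5-N7 drops to a single bond. The reacting atoms form a ring of six atoms at the transition state.

How would the two hydrogens share the work? The forecaster pictured a group transfer through one cyclic saddle point and therefore expected a single stage with no intermediate. The forecaster reasoned that H6 on the amino nitrogen was the more protic hydrogen and should move ahead onto N5. It reasoned that H3 would leave C3 with hydride-like character only once N6 had begun to push electron density toward C3, so that N7-H3 should come behind N6-H6. The forecaster thought that stretching a carbon-hydrogen bond while both ends are aligned should keep the barrier from being small. It reasoned that this cleavage would be only partly done at the saddle point, so that the transition state should be central.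

Two conventions are needed for the walk along the path. On the energies, barriers are counted from the complex of the two partners; unless something else is named they are given in electronic energy, in the gas phase, at B3LYP-D3(BJ)/def2-SVP. On the bonds, the bond orders are of Wiberg's kind, in the IAO basis.

Where do the four bonds to hydrogen stand on the reactant side of the climb? The things to look at are the distances from H3 to N7 and from H6 to N5, set against the bonds that still hold these hydrogens: 26% into the stretch of the path in which the bonds change, the electronic energy at B3LYP-D3(BJ)/def2-SVP in the gas phase stands at 18.1 kcal/mol above the complex of the two partners; N7-H3 is 1.63 Å long (bond order 0.14), N5-H6 is 1.90 Å long (0.07), C3-H3 is 1.12 Å long (0.76), N6-H6 is 1.03 Å long (0.85).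

How high is the top? The path's own summit shows a barrier in electronic energy above the complex of the two partners at B3LYP-D3(BJ)/def2-SVP in the gas phase that comes to 28.0 kcal/mol. On the same geometries the second functional yields a barrier in electronic energy above the complex of the two partners at ωB97M-V/def2-TZVP//B3LYP-D3(BJ)/def2-SVP in the gas phase that comes to 39.1 kcal/mol. As to the height, the blind forecast of 27.0 kcal/mol for the barrier in electronic energy above the complex of the two partners at B3LYP-D3(BJ)/def2-SVP in the gas phase came out 1.0 kcal/mol too low, which counts as a hit.

Where along the path does that summit lie? The transition state comes at 51% of the stretch of the path in which the bonds change. On its position, the blind forecast that the transition state would be central holds: judged by how far the bond changes have come, the transition state is central.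

Which hydrogen has gone further there? At the transition state, N7-H3 is further along than N6-H6, and at the transition state, N6-H6 is less advanced than C3-H3.

Does the same sequence show over the whole path? The midpoints of the single bond changes answer this: N7-H3 is half changed at 47% of the stretch of the path in which the bonds change, whereas N6-H6 is half changed at 66% of that stretch. Turning to the sequence: the blind forecast that N6-H6 would change before N7-H3 along the path does not hold: along the path N6-H6 lags behind N7-H3.

Is there a pause between the two transfers? The forecast that the path would run in one stage holds: the path has a single stage.

What remains on the product side of the summit? The hydrogen to watch now is H6, between N6 and N5, with H3 beside it for reference: 76% into the stretch of the path in which the bonds change, the electronic energy at B3LYP-D3(BJ)/def2-SVP in the gas phase stands at 10.8 kcal/mol above the complex of the two partners; N7-H3 is 1.03 Å long (bond order 0.86), N5-H6 is 1.06 Å long (0.74), C3-H3 is 1.86 Å long (0.06), N6-H6 is 1.54 Å long (0.18).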